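Question: in `[H]/N=[C:7]1\[N:4]=[N:6][CH:3](C)[CH2:5]1>>C[CH:3]=[N+:6]=[N-:4].N=[C:7]=[CH2:5]`, of the two ring nitrogens of the azo group, does the charge of the one next to the methyl-bearing carbon change most on the way to the transition state?

Answer. The reactant `[H]/N=[C:7]1\[N:4]=[N:6][CH:3](C)[CH2:5]1` is a five-membered ring with an azo group, a methylene group, a carbon that bears a methyl group and a carbon that bears an imine group outside the ring. C7-N4 breaks and C3-C5 breaks, which leaves `C[CH:3]=[N+:6]=[N-:4]` and `N=[C:7]=[CH2:5]`. In the calculation, the product end of the path is one complex in which the product molecules lie side by side.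

Atom by atom, the IAO charge, at B3LYP-D3(BJ)/def2-SVP, in e at the reactant end of the path, then at the transition state, then at the product end: N4 -0.14, -0.16, -0.18; C7 0.23, 0.16, 0.21; C5 -0.30, -0.40, -0.47; C3 -0.03, -0.10, -0.22; N6 -0.09, 0.10, 0.21.

N6 is the azo nitrogen bonded to C3, the ring carbon with the methyl group, and in the diazo product it is drawn as the central nitrogen with the formal positive charge; on the way to the transition state N6 has become more positive by 0.19 e: the largest such shift among the labelled atoms. By the transition state about half of the shift in charge on the labelled atoms has taken place.

The Wiberg bond orders (IAO basis, at B3LYP-D3(BJ)/def2-SVP) of the bonds that change, again at the reactant end of the path, the transition state and the product end: C7-N4 1.00, 0.26, 0.00; C3-C5 1.00, 0.33, 0.00; N4-N6 1.91, 2.22, 2.28; C5-C7 0.98, 1.54, 1.79; C3-N6 0.97, 1.31, 1.49.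

C7-N4 joins the imine carbon to the azo group and C3-C5 joins the methyl-bearing carbon to the methylene group, on opposite sides of the ring; the bonds that form or break have come about equally far at the transition state: between 68% and 75% of their change in bond order. N6 is the atom at which N4-N6 and C3-N6 meet. The Wiberg orders of an atom's own changing bonds, summed at the reactant end of the path, then at the transition state, then at the product end: N6 (N4-N6 and C3-N6): 2.88, 3.53, 3.77, with a value at the transition state that is neither its lowest nor its highest by as much as 0.10.

For the opening of the ring at C7-N4 and C3-C5 the calculation finds a barrier of 70.5 kcal/mol in electronic energy above the minimum at the reactant end of the path at ωB97M-V/def2-TZVP//B3LYP-D3(BJ)/def2-SVP in the gas phase.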